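`[CH2:5]=[CH:2][CH:3]=[CH2:8].c1cc(C[CH:6]=[O:4])ccn1`

I begin with the ring of six reacting atoms: C5, C2, C3, C8, O4, C6. I write the reaction out as drawn: `[CH2:5]=[CH:2][CH:3]=[CH2:8].c1cc(C[CH:6]=[O:4])ccn1>>c1cc(C[C@@H:6]2[CH2:5][CH:2]=[CH:3][CH2:8][O:4]2)ccn1`. The diene is `[CH2:5]=[CH:2][CH:3]=[CH2:8]` and the aldehyde is `[O:4]=[CH:6]Cc1ccncc1`. Now I read off the bonds. C5-C6 forms. C8-O4 forms. C6-O4 drops to a single bond. C5-C2 and C3-C8 each drop to a single bond, and C2-C3 rises to a double bond.

Now the one change. The hydrogen member carries a hydrogen on C8. The bromo member carries a bromine there, in the diene `[CH2:5]=[CH:2]/[CH:3]=[CH:8]/Br`. The aldehyde partner is the same in both. C8 sits in the ring of reacting atoms, and it is an atom that takes on a new bond, the one to O4. So the group stands directly on a reacting atom.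

I put my questions down. What does the bromine do to the barrier? What happens at the new bond on its own atom? What happens at the new bond at the other end of the diene? Where does the step end?

I fix the convention for energies: unless the sentence names something else, read every energy as electronic energy at ωB97M-V/def2-TZVP on geometries from B3LYP-D3(BJ)/def2-SVP in the gas phase and every barrier as measured from the separated molecules. Now the barrier. In the calculation, going from the hydrogen member to the bromo member lowers the barrier in electronic energy above the separated molecules at ωB97M-V/def2-TZVP//B3LYP-D3(BJ)/def2-SVP in the gas phase by 1.4 kcal/mol, from 23.7 kcal/mol to 22.3 kcal/mol.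

Next I look at each transition state. I need a scale for how far a bond has come: bond orders are Wiberg bond orders in the IAO basis, at B3LYP-D3(BJ)/def2-SVP. I start with C8-O4, the new bond on the atom that carries the bromine. C8-O4 at the transition state of the bromo member, 2.16 Å, is longer than that bond at the transition state of the hydrogen member, 2.07 Å. In terms of progress, the share of its change in bond order that C8-O4 has made at the transition state of the bromo member, 25%, is smaller than that at the transition state of the hydrogen member, 35%.

Now I turn to the other new bond, C5-C6, at the opposite end of the diene. C5-C6 at the transition state of the bromo member, 1.92 Å, is shorter than that bond at the transition state of the hydrogen member, 2.02 Å. For its progress, the share of its change in bond order that C5-C6 has made at the transition state of the hydrogen member, 50%, and that at the transition state of the bromo member, 54%, are about the same.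

I take each member on its own. In the bromo member, which new bond has come further? At the transition state of the bromo member, C5-C6 is further along than C8-O4. And in the hydrogen member? C5-C6 stands at 50% of its change in bond order at the transition state of the hydrogen member, and C8-O4 stands at 35% of its change in bond order.

Where does each transition state stand on the path? The transition state of the hydrogen member is central, and the transition state of the bromo member is early.

Where does the step end? The reaction energy in electronic energy between the separate, relaxed molecules of the two sides at ωB97M-V/def2-TZVP//B3LYP-D3(BJ)/def2-SVP in the gas phase for the hydrogen member, -29.3 kcal/mol, and that for the bromo member, -29.6 kcal/mol, are about the same.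

I take a second look at the barriers: the barrier in electronic energy above the separated molecules at B3LYP-D3(BJ)/def2-SVP in the gas phase for the bromo member, 15.9 kcal/mol, is lower than that for the hydrogen member, 17.4 kcal/mol.

One question remains for me. Does the C8-O4 distance at the transition state go along with the barrier here?

In this pair the lower barrier in electronic energy above the separated molecules at ωB97M-V/def2-TZVP//B3LYP-D3(BJ)/def2-SVP in the gas phase goes with the longer C8-O4 distance at the transition state.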